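`COC(OC)/[C:6](C)=[S+:9]/[O-:3].FC(F)(F)[C:1]#[CH:8]>>COC(OC)[C@:6]1(C)[S:9][O:3][C:1](C(F)(F)F)=[CH:8]1`

`C/[C:6](C1OCCO1)=[S+:9]\[O-:3].FC(F)(F)[C:1]#[CH:8]>>C[C@@:6]1(C2OCCO2)[S:9][O:3][C:1](C(F)(F)F)=[CH:8]1`

The pair shown is made of two reactions of a single class: from left to right as drawn, a 1,3-dipolar cycloaddition of a sulfine (a thiocarbonyl oxide) to an alkyne each time.

Both reactions take the same alkyne, with a triple bond between C1 and C8, the trifluoromethyl group on C1 and a hydrogen on C8. Both also take a sulfine with the same core: C6 is double-bonded to S9, S9 carries O3, and C6 bears a methyl group. S9 is drawn with a positive formal charge and O3 with a negative one. Those two molecules make up the left-hand side of each reaction.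

The right-hand side is one molecule, built on a five-membered ring of C6, S9, O3, C1 and C8, in that order around the ring. It has two bonds that the left-hand side lacks: C6-C8 forms and O3-C1 forms. C6-S9 drops to a single bond. C8-C1, a triple bond on the left-hand side, is a double bond on the right-hand side. The formal charges on S9 and O3 are gone.

The one thing changed is the remaining group on C6. In the dimethoxymethyl member it is a carbon carrying two separate methoxy groups. In the 1,3-dioxolan-2-yl member that carbon carries two oxygens tied to each other by a two-carbon bridge, which closes a second five-membered ring. On both sides of each reaction the group stands directly on C6, an atom whose bonds change, and its oxygens are two bonds from C6.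

Only the level changes; the reaction energies stay electronic and in the gas phase; the structures of reactants and products were optimised once, at B3LYP-D3(BJ)/def2-SVP, and both levels use them; two reaction energies within 1.0 kcal/mol of each other are too close to call; otherwise the more negative one is named as the lower; either member's reaction energy is a difference between the separate, relaxed molecules of the two sides: right-hand side less left-hand side.

The dimethoxymethyl member has a reaction energy of -66.0 kcal/mol at B3LYP-D3(BJ)/def2-SVP, the 1,3-dioxolan-2-yl member one of -68.2 kcal/mol: the 1,3-dioxolan-2-yl member is lower in reaction energy by 2.2 kcal/mol.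

The dimethoxymethyl member's reaction energy at B3LYP-D3(BJ)/def2-TZVP amounts to -47.1 kcal/mol, the 1,3-dioxolan-2-yl member's to -49.3 kcal/mol; the difference comes to 2.2 kcal/mol, and the lower value belongs to the 1,3-dioxolan-2-yl member.

The 1,3-dioxolan-2-yl member's reaction energy less the dimethoxymethyl member's equals the energy of an exchange on paper, in which the 1,3-dioxolan-2-yl member's reaction runs forwards and the dimethoxymethyl member's backwards.

As the level changes, the dimethoxymethyl member's reaction energy shifts by +18.9 kcal/mol, the 1,3-dioxolan-2-yl member's by +18.9 kcal/mol; the difference is -2.2 kcal/mol both times: unchanged to the tenth.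

In this class, where 566 pairs of 461 reactions are counted, signs aside, the median is 18.9 kcal/mol for a reaction energy's shift and 0.6 kcal/mol for a difference's change, and 1.3 kcal/mol bounds the change in eight pairs out of ten; ranking is possible at B3LYP-D3(BJ)/def2-SVP for 435 pairs: at B3LYP-D3(BJ)/def2-TZVP the ranking comes out the same in 389, opposite in none, too close to call in 46; this pair is part of that count.

In the case of one more pair from this class, carry the difference at B3LYP-D3(BJ)/def2-SVP over unchanged; eight times out of ten the difference at B3LYP-D3(BJ)/def2-TZVP lies within 1.3 kcal/mol of that; of the 435 ranked pairs the ranking survives in 389; single reaction energies are shifted at least twice as much, 18.9 kcal/mol against 0.6 kcal/mol in the median; agreement between the two settings is counted; the accuracy of either level is a separate matter.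

The rule holds exactly here: the difference is the same to the tenth at both settings; the ranking is the same both times: the 1,3-dioxolan-2-yl member lies lower at B3LYP-D3(BJ)/def2-SVP and at B3LYP-D3(BJ)/def2-TZVP.

How often such an estimate holds was counted on some computed cases of the class; for further cases it may hold less often.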